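In `O=C1CC[N+:1](=[CH2:8])[N-:6]1.C1CC1[CH:3]=[CH2:4]>>O=C1CC[N:1]2[CH2:8][CH2:4][C@H:3](C3CC3)[N:6]12` the bonds at stake are plain enough: C8-C4 and N6-C3 form, C8-N1 drops to a single bond, and C4-C3 drops to a single bond. The molecule `[CH2:8]=[N+:1]1CCC(=O)[N-:6]1` is drawn as a five-membered ring with a formal plus and a formal minus on its two adjacent nitrogens. Its methylene carbon C8 takes up C4, and N6 takes up C3.

One thing is changed: the alkene `[CH2:4]=[CH:3]C1CC1`, with a cyclopropyl group on C3, gives way to `[CH2:4]=[CH:3][Se]C`, with a methylseleno group on that same carbon. That carbon gains a bond, N6-C3, and the group stands directly on it. A sceptic needs three things from this exchange. How high is each barrier? How long is each new bond at the saddle point? What charge sits on C3?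

The energies need their terms stated: the level is ωB97M-V/def2-TZVP//B3LYP-D3(BJ)/def2-SVP in the gas phase, the energies are given in electronic energy and a barrier is counted from the separated molecules, unless something else is named. Each member's transition state is the endo one; the exo paths are not compared here. For the exchange on C3, going from the cyclopropyl member to the methylseleno member raises the barrier in electronic energy above the separated molecules at ωB97M-V/def2-TZVP//B3LYP-D3(BJ)/def2-SVP in the gas phase by 1.2 kcal/mol, from 7.7 kcal/mol to 8.9 kcal/mol.

The bonds are a separate question, and the two saddle points have to be looked at side by side. The terms for bonds and atoms come in here: by bond order is meant the Wiberg bond order in the IAO basis, by charge the IAO charge, at B3LYP-D3(BJ)/def2-SVP. The group stands on C3, and C3 is one end of N6-C3. How long is that bond in each member? N6-C3 at the transition state of the cyclopropyl member, 2.37 Å, is shorter than that bond at the transition state of the methylseleno member, 2.49 Å. Does C8-C4, at the other alkene carbon, answer to the exchange? C8-C4 at the transition state of the cyclopropyl member, 2.11 Å, is longer than that bond at the transition state of the methylseleno member, 2.06 Å. In the methylseleno member, which of the two has come further? At the transition state of the methylseleno member, N6-C3 is less advanced than C8-C4. Where do both structures stand on the path from reactants to product? The transition state is early in both members.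

What of C3 itself, the carbon that bears the group? The charge on C3 at the transition state of the methylseleno member, -0.25 e, is more negative than that at the transition state of the cyclopropyl member, -0.08 e. Do C8, N6 and C4 differ as well? The two members are about the same in the charge on C8, the charge on N6 and the charge on C4, all at the transition state.

Where does each step end? The reaction energy in electronic energy between the separate, relaxed molecules of the two sides at ωB97M-V/def2-TZVP//B3LYP-D3(BJ)/def2-SVP in the gas phase for the cyclopropyl member, -47.5 kcal/mol, is lower than that for the methylseleno member, -46.0 kcal/mol. How do the barriers look at the geometry's own level? The barrier in electronic energy above the separated molecules at B3LYP-D3(BJ)/def2-SVP in the gas phase for the cyclopropyl member, 2.1 kcal/mol, and that for the methylseleno member, 2.3 kcal/mol, are about the same.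

And the distances at the transition state: which N6-C3 distance goes with which barrier? In this pair the lower barrier in electronic energy above the separated molecules at ωB97M-V/def2-TZVP//B3LYP-D3(BJ)/def2-SVP in the gas phase goes with the shorter N6-C3 distance at the transition state.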